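The bonds to make and to break stand in `[CH2:6]=[S+:9][O-:5].OC[C:2]#[CH:3]>>OC[C:2]1=[CH:3][CH2:6][S:9][O:5]1`. C6-C3 and O5-C2 are the two new bonds. No bond breaks outright in the drawing. C6-S9 drops to a single bond. C3-C2 is triple in the alkyne and double in the ring. The ring closes through C2, C3, C6, S9 and O5, so it has five atoms.

The step drawn here, read from left to right, is a 1,3-dipolar cycloaddition of a sulfine (a thiocarbonyl oxide) to an alkyne.

Now the open questions. How high is the barrier of this step? Is that one number, or does it depend on what I count? Which kind of energy do I quote, and which method? Where does the step end?

I need a convention before I quote anything. The level is ωB97M-V/def2-TZVP//B3LYP-D3(BJ)/def2-SVP in the gas phase, the energies are given in electronic energy and a barrier is counted from the separated molecules, unless something else is named. My starting number is a 16.5 kcal/mol barrier at ωB97M-V/def2-TZVP//B3LYP-D3(BJ)/def2-SVP in the gas phase, in electronic energy, above the separated molecules.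

I keep that saddle point and change the kind of energy, one term at a time. The next rung is an 18.0 kcal/mol barrier at ωB97M-V/def2-TZVP//B3LYP-D3(BJ)/def2-SVP in the gas phase, in electronic energy with zero-point energy, above the separated molecules. Then comes a 17.1 kcal/mol barrier at ωB97M-V/def2-TZVP//B3LYP-D3(BJ)/def2-SVP in the gas phase, in enthalpy, above the separated molecules.

The free energy of activation is the difference in Gibbs free energy between the saddle point and the separated reactants at a given temperature and standard state. The calculation lands on a 30.0 kcal/mol barrier at ωB97M-V/def2-TZVP//B3LYP-D3(BJ)/def2-SVP in the gas phase, in free energy (harmonic, 1 atm), above the separated molecules. Changing the treatment of the low modes gives a 30.2 kcal/mol barrier at ωB97M-V/def2-TZVP//B3LYP-D3(BJ)/def2-SVP in the gas phase, in free energy (low modes after Grimme, 1 atm), above the separated molecules.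

Now the standard state. For the harmonic treatment I get a 28.1 kcal/mol barrier at ωB97M-V/def2-TZVP//B3LYP-D3(BJ)/def2-SVP in the gas phase, in free energy (harmonic, 1 M), above the separated molecules. For the other treatment I get a 28.4 kcal/mol barrier at ωB97M-V/def2-TZVP//B3LYP-D3(BJ)/def2-SVP in the gas phase, in free energy (low modes after Grimme, 1 M), above the separated molecules.

Next I hold the geometries still and swap the method. Keeping the structures of the saddle point and of the minima on both sides as B3LYP-D3(BJ)/def2-SVP gave them, the barrier in electronic energy above the separated molecules in the gas phase is 2.8 kcal/mol at B3LYP-D3(BJ)/def2-SVP, 11.2 kcal/mol at B3LYP-D3(BJ)/def2-TZVP, 9.8 kcal/mol at PBE0-D3(BJ)/def2-TZVP and 16.5 kcal/mol at ωB97M-V/def2-TZVP. I measure two of these against the method that made the geometries. From B3LYP-D3(BJ)/def2-SVP to B3LYP-D3(BJ)/def2-TZVP//B3LYP-D3(BJ)/def2-SVP the barrier, counted from the separated molecules, rises by 8.4 kcal/mol; both barriers are in electronic energy in the gas phase. From B3LYP-D3(BJ)/def2-SVP to PBE0-D3(BJ)/def2-TZVP//B3LYP-D3(BJ)/def2-SVP the barrier, counted from the separated molecules, rises by 7.0 kcal/mol; both barriers are in electronic energy in the gas phase.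

Solvent comes last. Going from the gas phase to a conductor-like polarizable continuum model of acetonitrile at B3LYP-D3(BJ)/def2-SVP, in electronic energy, raises the barrier, counted from the separated molecules, by 2.8 kcal/mol. And the second model? Going from the gas phase to the SMD (solvation model based on density) continuum model of acetonitrile at B3LYP-D3(BJ)/def2-SVP, in electronic energy, moves the barrier, counted from the separated molecules, by 0.7 kcal/mol: the two values count as about the same. Now the other solvent, with the same two models. Going from the gas phase to a conductor-like polarizable continuum model of toluene at B3LYP-D3(BJ)/def2-SVP, in electronic energy, raises the barrier, counted from the separated molecules, by 1.7 kcal/mol. Going from the gas phase to the SMD (solvation model based on density) continuum model of toluene at B3LYP-D3(BJ)/def2-SVP, in electronic energy, moves the barrier, counted from the separated molecules, by 0.4 kcal/mol: the two values count as about the same.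

Where does the step lead? The step shows a -56.8 kcal/mol reaction energy at B3LYP-D3(BJ)/def2-SVP in the gas phase, in electronic energy, between the minima at the two ends of the path. It also shows a -47.7 kcal/mol reaction energy at ωB97M-V/def2-TZVP//B3LYP-D3(BJ)/def2-SVP in the gas phase, in electronic energy, between the minima at the two ends of the path.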